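`CO[c:1]1[cH:9][cH:3]o[cH:2]1.CC(C)OC[CH:5]=[O:4]`

Notes to self: start with the drawing. The methoxy group sits on C1, right next to the reacting atom C2, and the other reacting ring carbon, C3, carries only hydrogen. C2 and C3 are both bonded to the oxygen of the five-membered ring. In the other molecule the reacting atoms are the aldehyde carbon C5 and its oxygen O4, and C5 carries a methylene that leads on to the isopropoxy group.

The reaction as drawn: `CO[c:1]1[cH:9][cH:3]o[cH:2]1.CC(C)OC[CH:5]=[O:4]>>CO[C:1]1=[CH:9][C@@H:3]2O[C@H:2]1[O:4][C@@H:5]2COC(C)C`.

As drawn, from left to right, this step is a hetero-Diels-Alder reaction of a diene with a heterodienophile.

Two bonds form, C3-C5 and C2-O4. C5-O4 drops to a single bond and C9-C1 rises to a double bond, while C3-C9 and C1-C2 drop to single bonds. The reacting atoms form a ring of six atoms at the transition state, and the transition state is endo.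

What would one guess from the structures alone? The forecaster reasoned that the carbon-oxygen pi bond was strong and that the ring had to give up its stabilization. It reasoned that the methoxy group would activate the diene as a donor. The forecaster expected a barrier somewhat below that of a plain furan cycloaddition. It thought that the two oxygens on C2 and the conjugated enol ether would give some credit on the product side. The forecaster concluded that the reaction energy should be modestly negative.

Now the height of the climb. For all that comes next, unless something else is named, barriers are counted from the separated molecules and given in electronic energy, in the gas phase, at ωB97M-V/def2-TZVP//B3LYP-D3(BJ)/def2-SVP. The calculation arrives at a barrier of 21.6 kcal/mol in electronic energy above the separated molecules at ωB97M-V/def2-TZVP//B3LYP-D3(BJ)/def2-SVP in the gas phase. The blind forecast of 21.0 kcal/mol for the barrier in electronic energy above the separated molecules at ωB97M-V/def2-TZVP//B3LYP-D3(BJ)/def2-SVP in the gas phase turned out 0.6 kcal/mol too low, which counts as a hit.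

From where is the climb counted? The saddle point has a second zero, the complex of the two partners, and from that minimum the computed value is a barrier of 28.4 kcal/mol in electronic energy above the complex of the two partners at ωB97M-V/def2-TZVP//B3LYP-D3(BJ)/def2-SVP in the gas phase. How far apart the two zeros lie is a question for the geometry's own level. Counted from the complex of the two partners the barrier in electronic energy at B3LYP-D3(BJ)/def2-SVP in the gas phase is 9.0 kcal/mol higher than counted from the separated molecules. The depth of the complex is no sharp number here: in a double-zeta basis close partners borrow each other's basis functions, and that lowers both the complex and the transition state by a few kcal/mol against the separated molecules.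

Next, keep the structures fixed and change only the method. One set of structures, the saddle point and the minima on both sides as optimised at B3LYP-D3(BJ)/def2-SVP, gives a barrier in electronic energy above the separated molecules in the gas phase of 19.5 kcal/mol at B3LYP-D3(BJ)/def2-SVP, 21.7 kcal/mol at M06-2X/6-311+G(d,p), 18.5 kcal/mol at PBE0-D3(BJ)/def2-TZVP, 22.7 kcal/mol at ωB97X-D/6-311+G(d,p) and 21.6 kcal/mol at ωB97M-V/def2-TZVP. Now the shifts, one at a time: with B3LYP-D3(BJ)/def2-SVP as the reference, M06-2X/6-311+G(d,p)//B3LYP-D3(BJ)/def2-SVP gives a barrier, counted from the separated molecules, that is 2.2 kcal/mol higher, in electronic energy in the gas phase. Next, with B3LYP-D3(BJ)/def2-SVP as the reference, PBE0-D3(BJ)/def2-TZVP//B3LYP-D3(BJ)/def2-SVP moves the barrier, counted from the separated molecules, by no more than 1.0 kcal/mol, in electronic energy in the gas phase: the two values count as about the same. And for the remaining functional, with B3LYP-D3(BJ)/def2-SVP as the reference, ωB97X-D/6-311+G(d,p)//B3LYP-D3(BJ)/def2-SVP gives a barrier, counted from the separated molecules, that is 3.2 kcal/mol higher, in electronic energy in the gas phase.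

Now where the step leads. The step has a reaction energy that comes to -6.4 kcal/mol in electronic energy between the separate, relaxed molecules of the two sides at ωB97M-V/def2-TZVP//B3LYP-D3(BJ)/def2-SVP in the gas phase. The blind forecast of -8.0 kcal/mol for the reaction energy in electronic energy between the separate, relaxed molecules of the two sides at ωB97M-V/def2-TZVP//B3LYP-D3(BJ)/def2-SVP in the gas phase turned out 1.6 kcal/mol too low, which counts as a hit. The path has a reaction energy that comes to 4.4 kcal/mol in electronic energy between the minima at the two ends of the path at ωB97M-V/def2-TZVP//B3LYP-D3(BJ)/def2-SVP in the gas phase. The path also has a reaction energy that comes to 10.8 kcal/mol in electronic energy between the minima at the two ends of the path at B3LYP-D3(BJ)/def2-SVP in the gas phase.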